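A: Whatever this step does, the bonding stays as drawn, and start and end share one connectivity.
B: The step, each time, is a rotation about the bond linking two aromatic rings, through the flat form.
A: Here are our two cases: `[c:3]12[CH2:2]CCCc1cc[cH:8][c:1]2-[n:10]1[c:5]2c(ccc[n:7]2)[nH][c:9]1=[O:4]`, molecule A, and `[c:13]1([c:19]([C:17](F)(F)F)ccc[cH:12]1)-[n:16]1[c:15](=O)n(c(=O)c2[c:11]1[n:14]c[nH]2)Cc1ccccc1`, molecule B.
B: Both axes join a ring nitrogen of a fused heterocycle to a carbon of a benzene ring, and in both the nitrogen sits in a ring carrying a carbonyl group.
A: The differences begin at that nitrogen. N10 lies in a five-membered ring fused to a pyridine ring, whereas N16 lies in a six-membered ring with two carbonyl groups, fused to a five-membered ring with two nitrogens.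
B: The aryl halves differ as well. The benzene ring of molecule A is fused to a saturated six-membered ring, while that of molecule B stands as a single ring. Molecule B also has a benzyl group on the nitrogen across its six-membered ring, away from the axis.
A: The source of both energies and geometries is a neural network potential named OrbMol v2.
B: Begin with the first drawing and the atoms flanking its axis. Around N10-C1 of molecule A, C5 belongs to a fused ring, C9 bears a carbonyl oxygen, C3 belongs to a fused ring and C8 bears a hydrogen.
A: Each flank must pass a partner on the other ring. In the flat form of molecule A C5 lines up with C8, and C9 with C3. At the top the twist of one ring against the other of molecule A comes to 8°; it is about 65° at the outset and about 75° at the finish. The torsion C5-N10-C1-C3 of molecule A is 171° at the top.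
B: Two contacts mark that passage. Where C5 of molecule A passes C8, N7···H8 closes to 1.98 Å at the top. At the top, where C9 of molecule A meets C3, O4···H2 is down to 2.19 Å.
A: The hinge responds too. N10-C1 of molecule A moves from 1.43 Å through 1.47 Å at the top to 1.43 Å. The angle C5-N10-C1 of molecule A is 126° at the outset, 125° at the top and 126° at the finish.
B: Now for the energy profile. Barriers start from the starting minimum, in gas-phase electronic energy.
A: The path then takes a climb of 21.8 kcal/mol to the saddle point for molecule A. One starting conformer of each molecule was followed.
B: The end minus the start of molecule A is 0.5 kcal/mol, too little to call one the lower.
A: The potential was built to copy ωB97M-V with def2-TZVPD.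
B: Turn to the second drawing and the atoms at its axis. Of the four atoms beside the axis of molecule B, C19 bears a trifluoromethyl group, C12 bears a hydrogen, C11 belongs to a fused ring and C15 bears a carbonyl oxygen.
A: At the top C11 of molecule B faces C12 and C15 faces C19. At the top the twist of one ring against the other of molecule B comes to 16°; it is about 75° at the outset and about 75° at the finish.
B: Where C11 of molecule B passes C12, the nearest approach is N14···H12 at 2.21 Å. C19-C17 of molecule B turns as well on the way.
A: This profile peaks at a saddle point 28.0 kcal/mol above the start for molecule B. The end minus the start of molecule B is 0.5 kcal/mol, too little to call one the lower.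
B: Set the two summits side by side. Molecule A passes over a barrier 6.2 kcal/mol lower than that of molecule B.
A: Recall the ring around each nitrogen and the groups on each benzene ring. These are different molecules, so a gap in barrier need not come from the axis alone.
B: One last word on the search behind these summits.
A: One transition state was found in each molecule, and more may exist.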